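Which number do I quote as the barrier of this step?

Look at the bonds in the reaction as drawn, `Cc1c(C)[c:5](c(Cc2cnccc2)c2sc(nc12)NCC)[O-:9].[CH3:3][Cl:8]>>N(CC)c1sc2c(Cc3cnccc3)[c:5]([O:9][CH3:3])c(C)c(c2n1)C.[Cl-:8]`: O9-C3 forms and C3-Cl8 breaks. In the substrate O9 is bonded to the ring carbon C5 and carries the negative charge; C3 is the methyl carbon of the chloromethane, and in the products Cl8 is chloride. As drawn, the step is a halide displacement at carbon by an aryloxide. One saddle point stands between these two sides, but several correct numbers can be attached to it. Two questions sort them out. Which kind of energy is being compared? And from where is the count taken?

We need one convention to begin: gas-phase electronic energy is meant, counted from the separate molecules, unless said otherwise. The neural network potential OrbMol v2 produced geometries and energies. On that convention the calculation yields a 6.8 kcal/mol barrier in electronic energy above the isolated molecules. The path was followed from a single starting conformer.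

Take the kind of energy now. Electronic energy is the bare quantity; the next kind we have is free energy, with its low modes treated after Grimme. In that treatment the entropy of each vibration lies between that of a harmonic oscillator and that of a free rotor, closer to the rotor the softer the vibration, while zero-point energy and enthalpy stay harmonic. For free energy the calculation arrives at an 18.5 kcal/mol barrier in free energy (low modes treated after Grimme, 298 K, 1 atm) above the separate molecules. The barrier measured from the isolated molecules climbs by 11.7 kcal/mol as free energy is used instead of electronic energy.

Now the second question, from where the count is taken. So far the zero has been the isolated molecules. The two partners also form a minimum of their own on the reactant side, and that minimum is a second zero. Back in electronic energy, the answer for that zero is a 16.1 kcal/mol barrier in electronic energy above the partners' complex. Counting from the complex of the two partners instead of the separated molecules adds 9.3 kcal/mol to the electronic barrier. The free-energy counterpart is a 17.6 kcal/mol barrier in free energy above the two partners' complex. The potential was trained to match ωB97M-V with def2-TZVPD.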